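A first look at `[CH2:2]=[N+:8]=[N-:1].CCN=[C:4]=[S:7]>>CC/N=[C:4]1\[CH2:2][N:8]=[N:1][S:7]1` gave the forecaster one thought: C2 should attack C4. As drawn, from left to right, this step is a 1,3-dipolar cycloaddition of a diazo compound to an isothiocyanate. Partner A is `[CH2:2]=[N+:8]=[N-:1]`, which bears N1, C2 and N8, and partner B is `CCN=[C:4]=[S:7]`, which bears C4 and S7.

I read the drawing before anything else. C2 bears two hydrogens and is bonded to N8. N8 stands in the middle of partner A, and N1 is its far end. In partner B, C4 is bonded to S7 and to a nitrogen that carries the ethyl group. Two bonds must form: C2-C4 and N1-S7. That closes a ring of five atoms, running C2, C4, S7, N1, N8. The nitrogen with the ethyl group stays outside the ring, doubly bonded to C4. C2-N8 drops to a single bond. C4-S7 drops to a single bond. That is all the drawing gives me.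

Now I follow the forecaster, one step at a time. The forecaster reasoned that nitrogen and sulfur on either side would make C4 strongly electrophilic. The attack of C2 on C4 should therefore be the main event. The forecaster judged that N1-S7 would lag, as a bond between two soft, electron-rich atoms. It expected the size of sulfur to keep N1 and S7 clearly further apart than C2 and C4 at the saddle point. The forecaster argued that the step should be strongly exothermic. A stable ring would form, and a weak carbon-sulfur pi bond would be consumed. It expected a matched nucleophile and electrophile to lower the barrier. The forecaster concluded that such a release of energy should place the transition state early. It guessed a barrier and a length for each forming bond. I write those expectations down and stop there.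

Now I turn to the calculation, and I take the geometry to begin with. Where do the two forming bonds finish? The path closes with C2-C4 measuring 1.53 Å at the product end of the path and N1-S7 measuring 1.81 Å. I keep those in mind and step back to the transition state. The optimised structure has C2-C4 measuring 2.03 Å at the transition state. The forecast of 2.20 Å for C2-C4 came out 0.17 Å too long. On the sulfur side, the same structure has N1-S7 measuring 2.64 Å. The forecast of 2.70 Å for N1-S7 came out 0.06 Å too long, which counts as a hit.

The distances are settled, so I move to the bonds themselves. A convention comes before any count: bond orders are Wiberg bond orders in the IAO basis and charges are IAO charges, at B3LYP-D3(BJ)/def2-SVP. How far has each bond come? I find C2-C4 with a bond order of 0.47 at the transition state and N1-S7 with a bond order of 0.25. Beside them I place C2-N8 with a bond order of 1.20, C4-S7 with a bond order of 1.52 and N8-N1 with a bond order of 2.41. Now I convert the forming bonds into progress along the path. C2-C4 stands at 48% of its change in bond order, and N1-S7 stands at 26% of its change in bond order. The two forming bonds have made 37% of their change in bond order on average. The blind forecast that the transition state would be early holds: this is an early transition state.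

The energy comes next, and I fix the ground rules for it. Energies are given in electronic energy at ωB97M-V/def2-TZVP//B3LYP-D3(BJ)/def2-SVP in the gas phase, unless something else is named, and a barrier is counted from the separated molecules. I begin with the step as a whole. Its two ends are separated by a reaction energy of -14.5 kcal/mol in electronic energy between the separate, relaxed molecules of the two sides at ωB97M-V/def2-TZVP//B3LYP-D3(BJ)/def2-SVP in the gas phase. Now the cost of getting to the saddle point, partner by partner. The electronic distortion energy of partner A at B3LYP-D3(BJ)/def2-SVP in the gas phase, 16.1 kcal/mol, is smaller than that of partner B, 20.3 kcal/mol. I put the pieces of the climb next to each other. The 16.1 kcal/mol of electronic energy to distort partner A, the 20.3 kcal/mol of electronic energy to distort partner B and the electronic interaction energy of -18.6 kcal/mol between them add up to the barrier of 17.8 kcal/mol in electronic energy above the separated molecules at B3LYP-D3(BJ)/def2-SVP in the gas phase. One height is left, and I commit to it. The calculation gives a barrier of 20.4 kcal/mol in electronic energy above the separated molecules at ωB97M-V/def2-TZVP//B3LYP-D3(BJ)/def2-SVP in the gas phase. The blind forecast of 13.0 kcal/mol for the barrier in electronic energy above the separated molecules at ωB97M-V/def2-TZVP//B3LYP-D3(BJ)/def2-SVP in the gas phase came out 7.4 kcal/mol too low.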